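`C[C:6](=O)[NH2:4].N/[CH:7]=[CH:2]\N`

Four atoms, C6, N4, C2 and C7, make up the ring in which the bonds change at the saddle point. The amide `C[C:6]([NH2:4])=O` brings C6 and N4: C6 is the carbonyl carbon, which also carries a methyl group, and N4 is the nitrogen of the amino group attached to it. The alkene `N/[CH:7]=[CH:2]\N` brings C7 and C2, the two carbons of its double bond, and each of them bears an amino group and one hydrogen. In the product `C[C:6](=O)[CH:7](N)[CH:2](N)[NH2:4]` the acetyl group sits on C7 and the amino group N4 sits on C2. Read from the drawn structures, C6-C7 forms, N4-C2 forms and C6-N4 breaks, while C2-C7 drops to a single bond. The amide is thus split across the double bond, with its acyl part going to one carbon and its nitrogen to the other. With labels the step is `C[C:6](=O)[NH2:4].N/[CH:7]=[CH:2]\N>>C[C:6](=O)[CH:7](N)[CH:2](N)[NH2:4]`.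

The saddle point and the minima on both sides of it were optimised at B3LYP-D3(BJ)/def2-SVP, and every other level enters as a single point on those structures. As a convention, unless something else is named, an energy here is an electronic energy at B3LYP-D3(BJ)/def2-SVP in the gas phase, and a barrier is counted from the separated molecules. How high is the barrier of this four-atom exchange? How far does the number depend on the level at which the energies are taken, and in which direction does each change of level act?

The shifts come before the barriers. With the same basis set, in electronic energy in the gas phase, the change from B3LYP-D3(BJ)/def2-SVP to B3LYP/def2-SVP//B3LYP-D3(BJ)/def2-SVP raises the barrier, counted from the separated molecules, by 7.1 kcal/mol. For the next level, in electronic energy in the gas phase, the change from B3LYP-D3(BJ)/def2-SVP to M06-2X/def2-TZVP//B3LYP-D3(BJ)/def2-SVP raises the barrier, counted from the separated molecules, by 4.0 kcal/mol. For the remaining level, in electronic energy in the gas phase, the change from B3LYP-D3(BJ)/def2-SVP to ωB97M-V/def2-TZVP//B3LYP-D3(BJ)/def2-SVP raises the barrier, counted from the separated molecules, by 2.9 kcal/mol.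

The barriers themselves stand in the same order of levels. For the geometry's own level the calculation finds a barrier in electronic energy above the separated molecules at B3LYP-D3(BJ)/def2-SVP in the gas phase that comes to 42.0 kcal/mol. The single points on these structures yield a barrier in electronic energy above the separated molecules at B3LYP/def2-SVP//B3LYP-D3(BJ)/def2-SVP in the gas phase that comes to 49.1 kcal/mol. Next comes a barrier in electronic energy above the separated molecules at M06-2X/def2-TZVP//B3LYP-D3(BJ)/def2-SVP in the gas phase that comes to 46.0 kcal/mol. The series closes with a barrier in electronic energy above the separated molecules at ωB97M-V/def2-TZVP//B3LYP-D3(BJ)/def2-SVP in the gas phase that comes to 44.9 kcal/mol.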